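Question: for the loss of sulfur dioxide drawn as `CC[C:8]1=[CH:2][CH2:9][O:4][S@:1](=O)[CH2:6]1>>CC[C:8]([CH:2]=[CH2:9])=[CH2:6].O=[S:1]=[O:4]`, which can go by an endo and by an exo path, how high is each barrier and how do the two transition states compare?

No bond has to be made between atoms that were unbonded; two bonds have to break, C6-S1 and C9-O4. Both lie in the ring of `CC[C:8]1=[CH:2][CH2:9][O:4][S@:1](=O)[CH2:6]1`, which has six atoms. Read round it from sulfur: S1 is bonded to O4 and to C6 and carries a further oxygen, O4 is bonded to C9, C9 to C2, C2 is double-bonded to C8, and C8, which bears the ethyl group, is bonded to C6. Sulfur gives up its bond to C6, and oxygen O4 gives up its bond to C9. The link between the two remains, and O4-S1 rises to a double bond. The product `O=S=O` leaves with both of its oxygens. In the carbon chain, C8-C2 drops to a single bond. C6-C8 rises to a double bond, and C2-C9 rises to a double bond. What is left is the diene `[CH2:9]=[CH:2][C:8](=[CH2:6])CC`, a chain of four carbons, C6, C8, C2 and C9, with the ethyl group still on C8.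

The bonds are the same on both paths, and the fork lies in the shape of the transition state, endo or exo. Endo is drawn from `CC[C:8]1=[CH:2][CH2:9][O:4][S@:1](=O)[CH2:6]1`, exo from `CC[C:8]1=[CH:2][CH2:9][O:4][S@@:1](=O)[CH2:6]1`, and the two drawings differ in the configuration written at S1, but they are mirror images, and either enantiomer can take either path. On each path the reacting atoms form a ring of six atoms at the transition state. Three questions are open. Where on its path does each transition state stand? How high is each barrier? In what do the two transition states differ, and how do the two ends of the paths compare?

By bond order is meant the Wiberg bond order in the IAO basis, at B3LYP-D3(BJ)/def2-SVP. On the place of the saddle points along the paths, the transition state is central in both paths.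

Now the barriers. Energies are given in electronic energy at ωB97M-V/def2-TZVP//B3LYP-D3(BJ)/def2-SVP in the gas phase, unless something else is named, and a barrier is counted from the reactant at its lowest located minimum. Across the fork, going from the endo path to the exo path raises the barrier in electronic energy above the reactant at its lowest located minimum at ωB97M-V/def2-TZVP//B3LYP-D3(BJ)/def2-SVP in the gas phase by 1.9 kcal/mol, from 23.6 kcal/mol to 25.5 kcal/mol. On that comparison, the endo path is favoured over the exo path, of the paths computed.

What of the progress of the bond breaking at the two saddle points? Here the two paths are about the same in the mean share of their change in bond order that the two breaking bonds have made, the share of its change in bond order that C6-S1 has made, the share of its change in bond order that C9-O4 has made and the synchronicity, all at the transition state. Both paths end in the same pair of molecules, and for that end the reaction energy in electronic energy between the separate, relaxed molecules of the two sides at ωB97M-V/def2-TZVP//B3LYP-D3(BJ)/def2-SVP in the gas phase on the endo path, 9.8 kcal/mol, and that on the exo path, 9.8 kcal/mol, are about the same. Last comes the pair of barriers from the structure optimisation itself: the barrier in electronic energy above the reactant at its lowest located minimum at B3LYP-D3(BJ)/def2-SVP in the gas phase on the endo path, 20.0 kcal/mol, and that on the exo path, 20.9 kcal/mol, are about the same.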